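`C/[CH:4]=[N+:5](/C)[O-:3].COC(=O)C[C:7]#[CH:1]>>COC(=O)C[C:7]1=[CH:1][C@H:4](C)[N:5](C)[O:3]1`

`C=C/[CH:4]=[N+:5](/C)[O-:3].COC(=O)C[C:7]#[CH:1]>>C=C[C@@H:4]1[N:5](C)[O:3][C:7](CC(=O)OC)=[CH:1]1`

As drawn, from left to right, either reaction is a 1,3-dipolar cycloaddition of a nitrone to an alkyne.

A single group separates the two reactions: the methyl member carries a methyl group on C4 of the nitrone, and the vinyl member carries a vinyl group at that position. In each nitrone, C4 bears one hydrogen and is double-bonded to N5; N5 holds a formal positive charge and its own methyl group, and is bonded to O3, which holds a formal negative charge. The alkyne partner is the same molecule in both members: a terminal alkyne whose C1 bears hydrogen and whose C7 bears a methylene group leading to a methyl ester. Two bonds form, C4-C1 and O3-C7, and no bond is drawn as breaking. C4-N5 drops to a single bond, and C1-C7 drops to a double bond. The changed group stands directly on a reacting atom, C4, one end of the new bond C4-C1. The vinyl group's own double bond is drawn unchanged in the product. Each product is a neutral five-membered ring of O3, N5, C4, C1 and C7, with a double bond between C1 and C7, the methyl group on N5, the ester side chain on C7, and the methyl or vinyl group on C4, now a stereocentre.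

No structure is optimised anew for either level: the geometries are those of B3LYP-D3(BJ)/def2-SVP; the zero of both barriers is the separated molecules; every barrier below is an electronic energy in the gas phase; no lower barrier is named where the two lie within 1.0 kcal/mol.

For the methyl member the barrier at B3LYP/def2-SVP is 13.3 kcal/mol, for the vinyl member it is 15.3 kcal/mol: the methyl member has the lower barrier, by 2.0 kcal/mol.

At B3LYP-D3(BJ)/def2-SVP, the methyl member has a barrier of 5.3 kcal/mol and the vinyl member one of 7.2 kcal/mol: the methyl member has the lower barrier, by 1.9 kcal/mol.

From B3LYP/def2-SVP to B3LYP-D3(BJ)/def2-SVP the methyl member's barrier moves by -8.0 kcal/mol and the vinyl member's by -8.1 kcal/mol; with its sign, as the vinyl member's barrier less the methyl member's, the gap reads +2.0 kcal/mol and then +1.9 kcal/mol: a move of 0.1 kcal/mol.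

Among 266 counted pairs that 274 reactions of the class form, a single barrier moves by a median of 7.4 kcal/mol, the gap of a pair by a median of 0.6 kcal/mol, signs left aside; eight of ten gaps stay within 1.1 kcal/mol; among the 181 pairs with a called gap at B3LYP/def2-SVP the order is the same at B3LYP-D3(BJ)/def2-SVP for 157, the other way round for 2 and too close to call for 22; this pair is among those counted.

As for a further pair of this class, the gap at B3LYP-D3(BJ)/def2-SVP is estimated as the gap at B3LYP/def2-SVP, plus or minus 1.1 kcal/mol in eight cases of ten; a barrier by itself moves by 7.4 kcal/mol in the median, at least twice as far as a gap (0.6 kcal/mol); these numbers leave aside how near either level comes to the truth.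

This pair's own move of the gap, 0.1 kcal/mol, lies within the 1.1 kcal/mol that covers eight cases of ten; the pair's order holds: the methyl member has the lower barrier at B3LYP/def2-SVP and at B3LYP-D3(BJ)/def2-SVP.

How often such an estimate holds was counted on some computed cases of the class; for further cases it may hold less often.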